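`O=C(N(c1ccc(c(OCC)[c:5]1)-c1cnco1)C[CH:8]=[CH2:1])C(NC(C)(C)C)=O`

Student: I can see a ring closing in this reaction, but how do I work through the step from the drawing?

Tutor: How close do C5 and C1 stand at the saddle point, and what does reaching it cost? Begin with the drawing: `O=C(N(c1ccc(c(OCC)[c:5]1)-c1cnco1)C[CH:8]=[CH2:1])C(NC(C)(C)C)=O>>c1cc2N(C[CH:8][CH2:1][c:5]2c(OCC)c1-c1ocnc1)C(=O)C(=O)NC(C)(C)C`. The reaction is a six-membered ring closure by an aryl radical onto an allyl group.

Now read the reactant. C5 is the benzene ring carbon with the unpaired electron. One neighbour of C5 bears the nitrogen, and the other bears the ethoxy group. The oxazole ring stands on the carbon next to the ethoxy carbon. The nitrogen carries the allyl group and a chain of two adjacent carbonyl groups, which finishes in a tert-butyl amide. In the allyl group, C1 is the terminal methylene carbon and C8 is the inner carbon, joined to the methylene on nitrogen.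

In the product, C5 is bonded to C1 and the unpaired electron sits on C8. C1-C5 is the new bond, and C1-C8 falls to a single bond. The new ring holds C5, C1, C8, the methylene carbon, the nitrogen and the benzene carbon bearing that nitrogen.

So how long are these two bonds at the saddle point? The computed structures have C1-C5 measuring 2.28 Å at the saddle point, and then C1-C5 measuring 1.51 Å at the product end. The allyl double bond appears with C1-C8 measuring 1.32 Å at the start of the path, then C1-C8 measuring 1.35 Å in the transition state and C1-C8 measuring 1.49 Å at the product end.

What about the energy, and where does the step finish? Here, gas-phase free energy (low modes treated after Grimme, 1 atm and 298 K) is meant, measured from the minimum at the start of the path. The neural network potential OrbMol v2 gave both geometries and energies. The closure has a 6.7 kcal/mol barrier. It comes with a -35.3 kcal/mol reaction energy, from start to end of the path. The path was followed from one initial conformer. The potential approximates ωB97M-V in def2-TZVPD.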